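`Brc1ccc(/[CH:1]=[CH:6]/[CH2:5][O:7][CH:9]=[CH2:8])cc1`

The ring in which the bonds change holds six atoms, C1, C6, C5, O7, C9 and C8, and at the transition state it has the shape of a boat. In the reactant, `Brc1ccc(/[CH:1]=[CH:6]/[CH2:5][O:7][CH:9]=[CH2:8])cc1`, these six atoms form an open chain. O7 is an ether oxygen with two carbon neighbours. One neighbour is C9, a vinylic carbon bearing one hydrogen, whose double bond runs to the terminal methylene carbon C8. The other neighbour is the methylene carbon C5, which is joined to C6. C6 and C1 are the two carbons of another double bond, drawn trans, and each bears one hydrogen. C1 carries the para-bromophenyl group, whereas C8, at the other end of the chain, carries hydrogens alone. The aryl ring and its bromine lie outside the six reacting atoms.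

The whole change is drawn as one step: `Brc1ccc(/[CH:1]=[CH:6]/[CH2:5][O:7][CH:9]=[CH2:8])cc1>>Brc1ccc([C@@H:1]([CH2:8][CH:9]=[O:7])[CH:6]=[CH2:5])cc1`. A new bond C8-C1 forms between the two ends of the chain, and O7-C5 breaks in the same step. C9-O7 rises to a double bond, C8-C9 drops to a single bond, C5-C6 rises to a double bond, and C6-C1 drops to a single bond.

The product is `Brc1ccc([C@@H:1]([CH2:8][CH:9]=[O:7])[CH:6]=[CH2:5])cc1`. O7 is now the carbonyl oxygen of an aldehyde at C9, and C8 is the methylene carbon between that aldehyde carbon and C1. C1 is now a saturated carbon with four different substituents: hydrogen, the para-bromophenyl group, C8 and C6. It is a stereocentre, drawn with one definite configuration. C6 and C5 make up a terminal vinyl group, with C5 as its methylene end. The para-bromophenyl group remains on C1, the atom that held it in the reactant. Reactant and product are isomers, and each is open-chained apart from the aryl ring.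

This reaction's class has a card, which rests on 54 reactions of our own computing; each is, as drawn, a Claisen-type [3,3]-sigmatropic rearrangement of an allyl vinyl or allyl aryl ether, sulfide or amine, and has a path that joins its two ends; all of them are computed here along the path that passes through a boat-shaped saddle point, start from a 6-substituted allyl vinyl ether, and vary in the (E) group on the end carbon of the allyl part. Energies are electronic energies at ωB97M-V/def2-TZVP//B3LYP-D3(BJ)/def2-SVP in the gas phase; a barrier counts from the minimum at the reactant end of the path. On the card the middle eight tenths of the barriers run from 35.6 kcal/mol to 38.0 kcal/mol, around a median of 37.1 kcal/mol. As an estimate for a member left out, the median of the others has a mean absolute error of 0.7 kcal/mol; for 93% of the members it lies within two kcal/mol. This reaction's own estimate, made without it, is 37.1 kcal/mol. The calculation gives a barrier of 37.1 kcal/mol. Against the card's middle eight tenths this barrier lies inside the span. The estimate came out exactly right, to the tenth; the card's mean error is 0.7 kcal/mol. At the saddle point, C8-C1 measures 2.40 Å to 2.48 Å in eight of ten of the card's reactions, 2.45 Å by the card's estimate and 2.47 Å in the calculation; O7-C5 measures 1.98 Å to 2.08 Å in eight of ten of the card's reactions, 2.03 Å by the card's estimate and 2.06 Å in the calculation. The saddle point is central, judged by how far the bond changes have come.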